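Student: How close can somebody come to the transition state of this ring contraction who has only the drawn structures to go on?

A good case to test that on. Begin with what the forecaster could see. It had the reactant `C[c:9]1o[nH:7][c:1](=O)[n:4]1` and the product `C[C@@:9]1([N:4]=[C:1]=O)O[NH:7]1`, the list of bonds that change, and the kind of calculation that was to be compared with. It saw no energy, no length and no bond order from that calculation.

Read the structures yourself. The reactant is a ring of five atoms: C9 carries the methyl group, then come the ring oxygen, N7 with its hydrogen, the carbonyl carbon C1, and N4, which leads back to C9. In the product N7, the ring oxygen and C9 make a ring of three atoms, and C9 also carries N4, which now belongs to an isocyanate group built from N4, C1 and the old carbonyl oxygen. To get there, N7-C9 forms and N7-C1 breaks. N7 keeps its bond to the ring oxygen throughout and passes from one carbon to the other. The reacting atoms N7, C1, N4 and C9 form a ring of four atoms at the saddle point.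

Now the reasoning from the structures alone. The forecaster reasoned that giving up N7-C1 would cost a strong, amide-like bond and the stabilisation of a conjugated planar ring. It reasoned that the small ring with its nitrogen-oxygen bond should be a poor reward, and that C9 would have to turn from a planar ring carbon into a tetrahedral one. The methyl group was expected to help hardly at all. The forecaster thought that the isocyanate would pay back only once N7-C1 was already giving way. It saw nothing that could stabilise charge along the way, so the barrier was expected to be very high. From such a costly product the forecaster inferred that the transition state should come late and look like the product. The new bond to C9 would then be largely made, and the old bond to C1 was expected to be largely severed and the longer of the two.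

Turn to the computed path, geometry before energy. The path has a single stage. The saddle point on it has a single imaginary frequency of 708i cm-1. For the new bond the optimised structure shows N7-C9 at 1.70 Å at the transition state, on the way to N7-C9 at 1.43 Å at the product end of the path. On this distance, the blind forecast of 1.80 Å for N7-C9 at the transition state is 0.10 Å longer than the calculated value and counts as a hit. The old bond starts with N7-C1 at 1.42 Å at the reactant end of the path, and the saddle point has N7-C1 at 1.71 Å at the transition state. The forecast of 2.05 Å for N7-C1 is 0.34 Å longer than the calculated value.

Lengths are one way to look at the two bonds; bond orders are another. A word on terms: by bond order is meant the Wiberg bond order in the IAO basis, by charge the IAO charge, at B3LYP-D3(BJ)/def2-SVP. The calculation finds a bond order of 0.50 for N7-C9 at the transition state and a bond order of 0.61 for N7-C1. Set against the two ends of the path, N7-C9 has covered 50% of the way to its product bond order, and N7-C1 has covered 43% of the way to its product bond order. On average the two forming and breaking bonds stand at 47% of their change in bond order. As to where the saddle point lies along the way, the blind forecast that the transition state would be late does not hold: the transition state is central.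

That leaves the height of the climb. For the energies, the level is ωB97M-V/def2-TZVP//B3LYP-D3(BJ)/def2-SVP in the gas phase and the energies are given in electronic energy, unless something else is named; a barrier is counted from the minimum at the reactant end of the path. The product end lies at a reaction energy of 27.8 kcal/mol in electronic energy between the minima at the two ends of the path at ωB97M-V/def2-TZVP//B3LYP-D3(BJ)/def2-SVP in the gas phase. The step itself has a barrier in electronic energy above the minimum at the reactant end of the path at ωB97M-V/def2-TZVP//B3LYP-D3(BJ)/def2-SVP in the gas phase that comes to 72.2 kcal/mol. Against that figure, the blind forecast of 56.0 kcal/mol for the barrier in electronic energy above the minimum at the reactant end of the path at ωB97M-V/def2-TZVP//B3LYP-D3(BJ)/def2-SVP in the gas phase lies 16.2 kcal/mol under the calculated value.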